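How high is the barrier when an aryl carbon-hydrogen bond is cleaved at a rhodium centre? The drawing sets out a single step:

`[Rh+2:4]<-1<-2<-3<-4(<-[cH]5[cH]4[cH]1[cH]3[cH-]25)(<-[n:5]1c(cc(cc1C([NH:7]N)=O)-c1ccccc1)-c1cccc[cH:1]1)[O:6]C(C(C)(C)C)=[O:3]>>[Rh+2:4]<-1<-2<-3<-4<-5([c:1]6ccccc6-c6cc(-c7ccccc7)cc(C([NH:7]N)=O)[n:5]65)(<-[cH]5[cH]4[cH-]3[cH]2[cH]51)<-[O:6]=C([OH:3])C(C)(C)C`

What happens here is a carbon-hydrogen cleavage at rhodium in which a bound carboxylate takes the hydrogen. As drawn, Rh4-C1 and H1-O3 form, and C1-H1 breaks. The neural network potential OrbMol v2 gave the geometries and energies. The ligands on Rh4 at the start include cyclopentadienyl and pivalate. The cyclopentadienyl ring carries hydrogens alone, and the pivalate holds Rh4 through O6, with O3 as its free carbonyl oxygen. The third ligand is a pyridine attached through N5. On one side of N5 its ring bears the aryl ring that holds C1 and H1, and on the other side a carbonyl group whose nitrogen carries an amino group and H7. A further phenyl group stands opposite N5. At the start C1 touches Rh4, though no bond is drawn. The whole holds one positive charge, and the counterion was left out. Opening the carboxylate chelate comes before this step and is not in the barrier. At the finish the ring running from Rh4 through C1 to N5 is complete, and the acid stays on the metal through O6.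

Given the drawing, the type of step and a note on the start, and no number, the forecaster took the metal for a cationic rhodium centre whose plain cyclopentadienyl ring, poorer in electrons than a permethylated one, left it electrophilic enough to draw in the arene and acidify H1. It read the pivalate as held through O6 alone, with O3 free and basic and the bulky alkyl group nudging the carboxylate toward the arene, while N5 kept the aryl ring near the metal for a well-shaped metallacycle. As the start was already pre-organised with C1 touching Rh4, it judged that little of the cost of approach remained, and that the barrier was mainly stretching of C1-H1 and planarisation of the ring, partly repaid by the growing bond between O3 and H1. The amide-bearing group beyond N5 seemed to crowd the metal and to withdraw electrons, a slight help to deprotonation, and the estimate stayed modest. For the end it weighed the new bond from Rh4 to C1 and the oxygen-hydrogen bond, with the acid kept through O6 and perhaps a weak partner for its proton, against the lost carboxylate-metal bond and some chelate strain, and it settled on a mildly downhill step. It pictured a fairly late, metal-assisted saddle, with Rh4-C1 almost formed, C1-H1 clearly stretched and the proton roughly shared between C1 and O3.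

OrbMol v2 approximates ωB97M-V/def2-TZVPD, and a small network taught at this level on like steps corrected the electronic energies. Electronic energies include no zero-point energy, while a hydrogen moves in this step. Energies are gas-phase electronic energy, counted from the starting form. The calculation shows a barrier that comes to 9.8 kcal/mol. A single starting conformer lies behind the barrier. The guess for the barrier, 12.0 kcal/mol, came out 2.2 kcal/mol too high. The second minimum sits 10.4 kcal/mol below the first. For end minus start the guess stood at -5.0 kcal/mol, 5.4 kcal/mol too high.

The geometry along the path comes next. Rh4-C1 runs from 2.48 Å at the outset to 2.20 Å at the top and to 2.02 Å at the finish. On Rh4-C1 at the saddle point the forecaster said 2.19 Å, which is 0.01 Å too short. C1-H1 goes from 1.08 Å at the outset to 1.28 Å at the top. The guess of 1.36 Å for C1-H1 in the transition structure lay 0.08 Å too long. H1-O3 passes from 1.39 Å at the top to 0.98 Å at the finish. At the top the angle C1-H1-O3 comes to 164°. Around the metal, the pyridine and pivalate contacts read as follows. At the top Rh4-N5 comes to 2.09 Å; it is 2.11 Å at the outset and 2.10 Å at the finish. Rh4-O6 passes from 2.05 Å at the outset to 2.10 Å at the top and to 2.16 Å at the finish. The angle O6-Rh4-C1 is 100° at the top. H7 belongs to the amide nitrogen and O6 to the pivalate. The contact H7···O6 stands at 1.9 Å at the top, against 1.9 Å at the outset and 2.0 Å at the finish.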